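I start with the drawn ring of `Clc1ccccc1[C:4]1=[CH:2][CH2:6]O[CH2:7]1` and `Cl[C:4]1=[CH:2][CH2:6]O[CH2:7]1`. The ring has five members, one of them an oxygen. C6 and C7 both sit on that oxygen. Each carries a hydrogen that leaves: H6 on C6, H7 on C7. H6-H7 forms. H6-C6 breaks, and C7-H7 breaks. Next, the ring's double bond. As drawn, C2 and C4 share it. In `Clc1ccccc1-[c:4]1[cH:2][cH:6]o[cH:7]1` and `Cl[c:4]1[cH:2][cH:6]o[cH:7]1`, C2-C4 drops to a single bond. C6-C2 and C4-C7 each rise to a double bond. The second product is `[H][H]`.

Now the one change. The group on C4 is 2-chlorophenyl in one member and chloro in the other. C4 carries no leaving hydrogen. It is bonded to C2 and to C7, and C7 gives up H7. So the group sits next to a carbon that sheds a hydrogen, and C4 itself only shifts its ring bonds.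

The forecaster reasoned that the group could act only through the electrons of the forming ring and of the reactant alkene. The forecaster expected the chloro group to be close to neutral. The forecaster pictured the 2-chlorophenyl ring staying conjugated with C4. That conjugation should reach a more extended ring system at the transition state. The forecaster concluded that the 2-chlorophenyl member would have the lower barrier. It judged how wide the gap would be.

What follows is electronic energy at ωB97M-V/def2-TZVP on geometries from B3LYP-D3(BJ)/def2-SVP in the gas phase wherever nothing else is named, with each barrier counted from the reactant at its lowest located minimum. The blind forecast that the 2-chlorophenyl member would have the lower barrier holds: the barrier in electronic energy above the reactant at its lowest located minimum at ωB97M-V/def2-TZVP//B3LYP-D3(BJ)/def2-SVP in the gas phase for the chloro member, 55.5 kcal/mol, is higher than that for the 2-chlorophenyl member, 53.1 kcal/mol. On the size of the gap, the blind forecast of 1.2 kcal/mol for the gap by which the 2-chlorophenyl member would lie below the other, both barriers taken in electronic energy above the reactant at its lowest located minimum at ωB97M-V/def2-TZVP//B3LYP-D3(BJ)/def2-SVP in the gas phase, came out 1.2 kcal/mol too small, which counts as a hit. In the calculation, the barrier in electronic energy above the reactant at its lowest located minimum at ωB97M-V/def2-TZVP//B3LYP-D3(BJ)/def2-SVP in the gas phase of the chloro member lies 2.4 kcal/mol above that of the 2-chlorophenyl member.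

I turn to the two transition states. The group stands on C4, and C7 is its neighbour. The bond to ask about is C7-H7, with H6-C6 across the oxygen as its partner. How do these two compare in each member? By bond order is meant the Wiberg bond order in the IAO basis, by charge the IAO charge, at B3LYP-D3(BJ)/def2-SVP. H6-C6 and C7-H7 are about equally far along at the transition state of the 2-chlorophenyl member. H6-C6 and C7-H7 are about equally far along at the transition state of the chloro member.

I commit to that and step back to the whole path. Where does the saddle point stand between the two ends? The transition state is central in both members.

Now the three bonds as a set, then the four reacting atoms. The two members are about the same in the mean share of their change in bond order that the three forming and breaking bonds have made, the charge on H6, the charge on C6, the charge on C7, the charge on H7 and the synchronicity, all at the transition state.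

Where does the step end, once the ring is aromatic and the hydrogen has gone? The reaction energy in electronic energy between the separate, relaxed molecules of the two sides at ωB97M-V/def2-TZVP//B3LYP-D3(BJ)/def2-SVP in the gas phase for the chloro member, 16.5 kcal/mol, is higher than that for the 2-chlorophenyl member, 13.8 kcal/mol.

One last look at the two barriers, on the geometries' own footing. The barrier in electronic energy above the reactant at its lowest located minimum at B3LYP-D3(BJ)/def2-SVP in the gas phase for the 2-chlorophenyl member, 50.4 kcal/mol, is lower than that for the chloro member, 52.6 kcal/mol.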